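I begin with the drawing: `C1C[C@]([C@H]([C@H](OC)[C@H]1O)[C@]1(C)[C@@H](O1)CC=C(C)C)(O)[CH:6]=[O:8].c1c(C)c(N2[C:5]N3CCCC3=N2)c(C)cc1C.CO>>Cc1cc(c(c(C)c1)-[n+]1nc2n([c:5]1[C@H:6]([C@@]1(O)CC[C@@H]([C@H]([C@@H]1[C@@]1([C@@H](O1)CC=C(C)C)C)OC)O)[O-:8])CCC2)C.CO`.

C6 is the aldehyde carbon. It is double-bonded to O8 and carries one hydrogen. The ring carbon next to C6 bears a hydroxyl group and has no hydrogen. C5 is the carbene carbon of the mesityltriazolylidene. Both of its neighbours are nitrogen atoms. One nitrogen carries the mesityl group. The other nitrogen belongs to both five-membered rings of that partner. The methanol is drawn unchanged on both sides.

What happens here is an addition of an N-heterocyclic carbene to an aldehyde, with methanol beside the oxygen.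

Now I write down what changes. C6-C5 forms. C6-O8 becomes single. No charge is drawn in the reactants. In the product, O8 carries a formal negative charge. The nitrogen with the mesityl group carries a formal positive charge there.

I need one convention for my next questions: GFN2-xTB gave the bond orders, of Wiberg's kind. How close are C6 and C5 in the transition state? What are the bond orders of C6-C5 and C6-O8 in that structure? I leave the energy for later.

I take the geometry. The transition state has C6-C5 of length 2.15 Å at the saddle point and a C6-C5 bond order of 0.34. I turn to the carbonyl in the same structure and find a C6-O8 bond order of 1.61. Then I set the other picture beside it, with C6-C5 at 1.51 Å at the end of the path.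

Two questions remain. How high does the barrier lie? Where does the step come out?

For the energies, the scale is gas-phase free energy (low modes treated after Grimme, 298 K, 1 atm), from the path's first minimum; at the start of the path the molecules form a single complex. Geometries and energies stem from the neural network potential OrbMol v2. The potential imitates ωB97M-V with def2-TZVPD. A small network taught on like steps at the potential's target DFT level adjusted the electronic energies and left the geometries unchanged. I take the height now and get a barrier that comes to 4.0 kcal/mol. For the step as a whole I write down a -9.4 kcal/mol reaction energy between the two end minima, the products lying together as one complex. The start is one located arrangement of the partners, in one conformer, which need not be the lowest. The drawing leaves out a hydrogen bond from a hydroxyl hydrogen of the methanol to O8, present at all three points. Not drawn is a hydrogen bond at all three points, from a hydroxyl hydrogen to O8. In one direction, forward or back, the barrier lies near the error of the method. The correction enters the electronic energy only, and the thermal terms are the potential's own.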